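`Clc1ccc([C:6]#[N+:5][S-:8])cc1.[CH2:2]=[CH2:3]`

The bonds to be made, C6-C2 and S8-C3, join the labelled atoms of `Clc1ccc([C:6]#[N+:5][S-:8])cc1.[CH2:2]=[CH2:3]>>Clc1ccc([C:6]2=[N:5][S:8][CH2:3][CH2:2]2)cc1`. As drawn, from left to right, this step is a 1,3-dipolar cycloaddition of a nitrile sulfide to an alkene. The nitrile sulfide `[S-:8][N+:5]#[C:6]c1ccc(Cl)cc1` is a chain of three atoms, C6, N5 and S8, with a triple bond drawn between C6 and N5, a formal positive charge on N5 and a formal negative charge on S8. C6 carries a benzene ring, and a chlorine atom stands para to C6 on that ring. The alkene `[CH2:2]=[CH2:3]` is ethene, with two methylene ends, C2 and C3, joined by a double bond and bearing only hydrogen. C6 takes up C2 at one end of the chain, and S8 takes up C3 at the other. C2-C3 drops to a single bond. The product `Clc1ccc([C:6]2=[N:5][S:8][CH2:3][CH2:2]2)cc1` has a five-membered ring, made up of C6, N5, S8, C3 and C2. Its one double bond is drawn between C6 and N5, and neither N5 nor S8 carries a formal charge. The barriers told here are electronic energies, all at B3LYP-D3(BJ)/def2-SVP; as its zero a barrier has the separated molecules; nothing was optimised in a solvent model: the gas-phase geometries are kept, and the energy in such a model is computed on them as they are. This step's barrier stands at 3.7 kcal/mol in the gas phase and at 6.0 kcal/mol in a conductor-like polarizable continuum model of acetonitrile, and the shift is +2.3 kcal/mol. In the class as counted, 570 steps, the median shift of the barrier is +2.6 kcal/mol; eight of ten lie between +1.7 kcal/mol and +4.4 kcal/mol; this step is one of the counted; it lies within that span. Should a further step of the class come up, add 2.6 kcal/mol to the value in the gas phase, and the result estimates that step's barrier in the conductor-like model of acetonitrile; the margin that goes with the estimate is 1.8 kcal/mol, the farthest that the span runs from its median; no error of a continuum model is in that margin, only the spread of the shift; with 1.8 kcal/mol of margin on 2.6 kcal/mol, eight cases of ten share the sign of the shift, while its size runs from +1.7 kcal/mol to +4.4 kcal/mol. Worked through for this step, 3.7 kcal/mol plus 2.6 kcal/mol equals 6.3 kcal/mol, beside 6.0 kcal/mol computed in the conductor-like model of acetonitrile, so that 0.3 kcal/mol lies between the two, inside the margin; without the 2.6 kcal/mol of the rule the gap is 2.3 kcal/mol.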